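The question: what does the barrier of the step `FC(F)(F)c1ccc([C:6]#[N+:7][CH2-:8])cc1.N#CC[N:1]=[CH2:2]>>N#CC[N:1]1[CH2:8][N:7]=[C:6](c2ccc(C(F)(F)F)cc2)[CH2:2]1` come to, and what does the same saddle point give at the other levels at hand?

Start with the left side. In the first reactant, C6 bears a phenyl ring with a trifluoromethyl group para to it. N7 stands next to C6 and carries the formal positive charge, and C8 is a methylene end with the formal negative charge. C6 and C8 are thus the two ends of a three-atom unit with N7 at its centre. In the second reactant, N1 bears a methylene group that holds the cyano group, and C2 is a bare methylene end. N1 and C2 are the two ends of a two-atom unit.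

Now the right side. Two bonds must form: C6-C2 and C8-N1. C2-N1 drops to a single bond, and C6-N7 drops from a triple to a double bond. The new ring runs from N1 through C8, N7, C6 and C2 and back to N1. The product holds a five-membered ring. N1 keeps its cyano-bearing arm, and C6 keeps the phenyl ring.

The step drawn here, read from left to right, is a 1,3-dipolar cycloaddition of a nitrile ylide to an imine.

How high is the saddle point between the two ends of this step, and from what point is that height counted? The convention comes before any number: what follows is electronic energy at ωB97M-V/def2-TZVP on geometries from B3LYP-D3(BJ)/def2-SVP in the gas phase, with each barrier counted from the complex of the two partners, wherever nothing else is named. The calculation finds a 10.4 kcal/mol barrier at ωB97M-V/def2-TZVP//B3LYP-D3(BJ)/def2-SVP in the gas phase, in electronic energy, above the complex of the two partners for this step.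

How does the number respond when the structures stay as they are and only the level of the energy changes? Side by side, the barrier in electronic energy above the complex of the two partners in the gas phase, always with the saddle point and the minima on both sides as optimised at B3LYP-D3(BJ)/def2-SVP, comes to 8.8 kcal/mol at B3LYP-D3(BJ)/def2-SVP, 7.1 kcal/mol at B3LYP/6-31G(d), 10.9 kcal/mol at M06-2X/6-311+G(d,p), 6.1 kcal/mol at PBE0-D3(BJ)/def2-TZVP and 10.4 kcal/mol at ωB97M-V/def2-TZVP.

Three of these levels can also be read as shifts against the level of the geometries. For the first of them, set against B3LYP-D3(BJ)/def2-SVP, B3LYP/6-31G(d)//B3LYP-D3(BJ)/def2-SVP lowers the barrier, counted from the complex of the two partners, by 1.7 kcal/mol; both barriers are in electronic energy in the gas phase. Next in line, set against B3LYP-D3(BJ)/def2-SVP, M06-2X/6-311+G(d,p)//B3LYP-D3(BJ)/def2-SVP raises the barrier, counted from the complex of the two partners, by 2.1 kcal/mol; both barriers are in electronic energy in the gas phase. The third comparison is this one: set against B3LYP-D3(BJ)/def2-SVP, PBE0-D3(BJ)/def2-TZVP//B3LYP-D3(BJ)/def2-SVP lowers the barrier, counted from the complex of the two partners, by 2.7 kcal/mol; both barriers are in electronic energy in the gas phase.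

What remains is where the step leads, from the complex of the two reactants to the finished ring. The path ends with a -55.9 kcal/mol reaction energy at B3LYP-D3(BJ)/def2-SVP in the gas phase, in electronic energy, between the minima at the two ends of the path. The step has a -62.7 kcal/mol reaction energy at ωB97M-V/def2-TZVP//B3LYP-D3(BJ)/def2-SVP in the gas phase, in electronic energy, between the minima at the two ends of the path.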